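Where on its path does the saddle point of this step lie, and how does it stand among the steps of its class: `C/[N:9]=[N+:5](\C)[N-:3]C(=O)C(F)(F)F.C[C:2]#[C:6]C(F)F>>C[N:9]1[N:5](C)[N:3](C(=O)C(F)(F)F)[C:6](C(F)F)=[C:2]1C`?

Let us start with the bonds that have to be made and broken. Two bonds form, N9-C2 and N3-C6, each joining an end of the chain of three nitrogens to an end of the carbon-carbon triple bond. No bond breaks outright. N9-N5 drops to a single bond, and C2-C6 drops to a double bond. N5-N3 is drawn as a single bond on both sides of the arrow.

As drawn, from left to right, this step is a 1,3-dipolar cycloaddition of an azimine to an alkyne.

Now take the azimine `C/[N:9]=[N+:5](\C)[N-:3]C(=O)C(F)(F)F` atom by atom. Its chain runs N9, N5, N3. N9 carries a methyl group and is joined to N5 by the double bond. N5 carries another methyl group and the formal positive charge. N3 carries the formal negative charge and the trifluoroacetyl group, whose carbonyl carbon is bonded directly to N3.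

The alkyne `C[C:2]#[C:6]C(F)F` has the triple bond between C2 and C6. C2 carries a methyl group and C6 a difluoromethyl group, so neither alkyne carbon bears a hydrogen. Of the five fluorine atoms in the two molecules, three sit on the trifluoroacetyl group and two on the carbon attached to C6.

The pairing as drawn links C2, with its methyl group, to N9, which also has a methyl group. It links C6, with its difluoromethyl group, to N3, the nitrogen with the trifluoroacetyl group. N5 stands between N9 and N3 and is the one nitrogen of the chain that gets no new bond.

The product `C[C:2]1=[C:6](C(F)F)[N:3](C(=O)C(F)(F)F)[N:5](C)[N:9]1C` is a ring of five atoms: N9, N5, N3, C6 and C2. Each of the three nitrogens in it has three single bonds and one substituent, and the formal charges of N5 and N3 are gone from the drawing. C2 keeps its methyl group, C6 keeps its difluoromethyl group, and the bond between these two carbons is the double bond of the ring.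

At the saddle point, the reacting atoms form a ring of five atoms.

At B3LYP-D3(BJ)/def2-SVP in the gas phase: electronic energies, counted from the complex of the two partners; a bond's progress is the share made of its change in Wiberg bond order between the path's two ends.

This step's barrier is 16.4 kcal/mol and its reaction energy -50.7 kcal/mol.

The saddle point has N9-C2 at 2.16 Å (bond order 0.34) and N3-C6 at 2.15 Å (bond order 0.30).

On the mean the two forming bonds have come 29% of their way at the saddle point; the 158 steps of its class computed alike show a median of 30%, eight of ten between 28% and 32%: this step lies at the lower edge of that span, within a point of its end.

Up to a reaction energy of -51.5 kcal/mol, their median, these steps make up the more downhill half, with saddle points at a median of 29%; the other half at 30%: within a point of each other: in this class the two halves do not part; this step is of the less downhill half.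

Three classes computed alike, in the order of their median reaction energies, each with that median and with the median of how far the bonds have come at its saddle points: this step's class, 158 steps: -51.5 kcal/mol, 30%; a propargyl Claisen-type [3,3]-sigmatropic rearrangement to an allene, 120 steps: -24.9 kcal/mol, 38%; a loss of carbon monoxide from a pyrrole-2,3-dione to an imidoylketene, 49 steps: +39.7 kcal/mol, 75%.

In this step's class the bonds have come within 2 points of the class's median in eight of ten or more of the steps: so much to allow for on a next step of the class. At the more reliable ωB97M-V/def2-TZVP the median reaction energy for the loss of carbon monoxide from a pyrrole-2,3-dione to an imidoylketene would be about +31 kcal/mol in place of +39.7 kcal/mol.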